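`Fc1cc(F)cc([C:2](c2cc(F)cc(F)c2)=[O+:7][O-:6])c1.[OH2:3]`

I start with the drawing. C2 carries two aryl rings. The rings are alike, and each bears two fluorine atoms, both meta to C2. C2 has a double bond to O7. O7 carries a formal positive charge. O6 sits on O7 and carries a formal negative charge. The chain of C2, O7 and O6 has no hydrogen on it. The other partner is one water molecule: O3 with H3 and a second hydrogen, which stays on O3.

I write the step down to keep track of the labels: `Fc1cc(F)cc([C:2](c2cc(F)cc(F)c2)=[O+:7][O-:6])c1.[OH2:3]>>Fc1cc(F)cc([C:2](c2cc(F)cc(F)c2)([O:7][OH:6])[OH:3])c1`.

As drawn, from left to right, this step is an addition of the O-H bond of a single water or alcohol molecule across a carbonyl oxide, computed in the gas phase.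

Now the right-hand side. C2 holds four single bonds there: two to the rings, one to O7, one to O3. O6 carries the former H3. The formal charges are gone.

I count the changes. C2-O3 forms. O6-H3 forms. O3-H3 breaks. C2-O7 drops to a single bond. So H3 goes from O3 to O6, and O3 ends on C2. That much is settled by the drawing alone.

Three things are still open for me: the place of the transition state, its height, and the way the bonds share out their change. I fix my terms now. The setting, unless another is named: electronic energy, B3LYP-D3(BJ)/def2-SVP, the gas phase; a barrier is measured from the complex of the two partners. The bond orders are of Wiberg's kind, in the IAO basis.

I take the path as a whole. The path has a single stage.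

Where does the transition state lie? The transition state lies at 38% of the stretch of the path in which the bonds change.

How far have the forming and breaking bonds come at that point? At the transition state the three forming and breaking bonds stand, on average, at 32% of their change in bond order; under 40% counts as early and over 60% as late, so it is early; the per cent of the stretch measures something else, the place on the way.

How high is the climb? The calculation gives a barrier of 8.3 kcal/mol at B3LYP-D3(BJ)/def2-SVP in the gas phase, in electronic energy, above the complex of the two partners. Beside it stands a barrier of 8.1 kcal/mol at ωB97M-V/def2-TZVP//B3LYP-D3(BJ)/def2-SVP in the gas phase, in electronic energy, above the complex of the two partners.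

Now the hydrogen. H3 has two oxygen atoms to deal with, O3 and O6. Do its two bonds change one after the other, or as a pair? Along the path O6-H3 and O3-H3 change together.

I follow the path onward and watch C2-O3, O6-H3 and O3-H3. Once 51% of the stretch of the path in which the bonds change lies behind, the electronic energy at B3LYP-D3(BJ)/def2-SVP in the gas phase has come to 2.4 kcal/mol above the complex of the two partners; C2-O3 measures 1.95 Å (bond order 0.54), O6-H3 measures 1.05 Å (0.63), O3-H3 measures 1.43 Å (0.26).

I stay with the same three bonds and with O3 on its way to C2. Once 96% of that stretch lies behind, the energy has come to -23.9 kcal/mol; C2-O3 measures 1.47 Å (bond order 0.91), O6-H3 measures 0.98 Å (0.78), O3-H3 measures 1.79 Å (0.08).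

The path goes on beyond the point at 96% of that stretch: the energy there is still 5.4 kcal/mol above the minimum at the product end of the path. The step has a -29.3 kcal/mol reaction energy at B3LYP-D3(BJ)/def2-SVP in the gas phase, in electronic energy, between the minima at the two ends of the path.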